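A: Faced with `C[O:8][CH2:6][CH:4]=[N+:5]=[N-:3]>>C[O:8]/[N:3]=[N:5]\[CH:4]=[CH2:6]`, the forecaster pictured the methoxy oxygen walking along the chain from C6 onto the terminal nitrogen N3.

B: What can be read off the drawing before any thought of energy?

A: In the reactant O8 is bonded to C6, C6 to C4, C4 to N5 and N5 to N3, with a formal positive charge on N5 and a formal negative charge on N3. In the product O8 is joined to N3, and C4 carries the methylene end C6 through a double bond. So O8-N3 forms, C6-O8 breaks, C4-C6 rises to a double bond and C4-N5 drops to a single bond. At the transition state the reacting atoms form a ring of five atoms: O8, N3, N5, C4 and C6.

B: Did the diazo group look like a help or a hindrance to the forecaster?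

A: The forecaster thought the diazo group should help. It reasoned that the oxygen would depart with an ionic flavor although no ions would separate. The forecaster judged that the methoxy oxygen would be a reasonable nucleophile toward the end of the nitrogen pair.

B: What stood against that?

A: The forecaster expected trouble from the geometry. The oxygen would have to reach across a chain of four atoms in a fairly flat ring. The forecaster argued that the new nitrogen-oxygen bond would have to compensate for a carbon-oxygen sigma bond that would be largely broken. It concluded that these two demands would set the height of the barrier.

B: And the look of the saddle point?

A: The forecaster expected the carbon-oxygen bond to be clearly stretched there and the nitrogen-oxygen bond to be still long. It reasoned that the demanding motion of the atoms should keep the saddle point near the middle. It concluded that the transition state would be central.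

B: Now the calculation. What kind of point does it find?

A: The saddle point has a single imaginary frequency of 525i cm-1, and along the path the bonds change in one stage.

B: Take the bond that is lost, C6-O8. Where does it start from?

A: It starts from a C6-O8 distance of 1.41 Å at the reactant end of the path. The optimised structure then shows a C6-O8 distance of 2.07 Å at the transition state. The forecast of 2.05 Å for C6-O8 came out 0.02 Å too short, which counts as a hit.

B: And the bond that is made, O8-N3?

A: Its reference is an O8-N3 distance of 1.41 Å at the product end of the path. The optimised structure has an O8-N3 distance of 2.01 Å at the transition state. The forecast of 1.95 Å for O8-N3 came out 0.06 Å too short, which counts as a hit.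

B: How do the bond orders look?

A: The bond orders are of Wiberg's kind, in the IAO basis and the charges are IAO charges, at B3LYP-D3(BJ)/def2-SVP. The saddle point carries an O8-N3 bond order of 0.47 at the transition state and a C6-O8 bond order of 0.33.

B: And the three bonds along the chain?

A: Those carry an N3-N5 bond order of 2.25, a C4-C6 bond order of 1.55 and a C4-N5 bond order of 1.11.

B: What does the motion across the barrier consist of?

A: Of the stretching of the two forming and breaking bonds in the imaginary mode, C6-O8 makes up 77%. Of the stretching of the two forming and breaking bonds in the imaginary mode, O8-N3 makes up 23%.

B: How far have the two bonds on the oxygen come?

A: O8-N3 stands at 46% of its change in bond order at the transition state, and C6-O8 stands at 69% of its change in bond order. The two forming and breaking bonds have made 58% of their change in bond order on average. The blind forecast that the transition state would be central holds: the saddle point is central.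

B: That leaves the energy. What do the two ends of the path look like?

A: Unless something else is named, an energy here is an electronic energy at ωB97M-V/def2-TZVP on geometries from B3LYP-D3(BJ)/def2-SVP in the gas phase, and a barrier is counted from the minimum at the reactant end of the path. The step comes with a reaction energy of 23.1 kcal/mol in electronic energy between the minima at the two ends of the path at ωB97M-V/def2-TZVP//B3LYP-D3(BJ)/def2-SVP in the gas phase.

B: And the climb to the saddle point?

A: The calculation gives a 63.6 kcal/mol barrier in electronic energy above the minimum at the reactant end of the path at ωB97M-V/def2-TZVP//B3LYP-D3(BJ)/def2-SVP in the gas phase. The blind forecast of 34.0 kcal/mol for the barrier in electronic energy above the minimum at the reactant end of the path at ωB97M-V/def2-TZVP//B3LYP-D3(BJ)/def2-SVP in the gas phase came out 29.6 kcal/mol too low.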